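At the reactant end of the path stand two separate molecules, `C=CC[N+:1](=[CH2:2])[O-:9]` and `C[C:4]([N+](=O)[O-])=[CH2:7]`. In the first, N1 carries an allyl group, a formal positive charge, a double bond to the methylene carbon C2 and a single bond to O9, which bears the formal negative charge. In the second, C4 holds a methyl group and a nitro group and is doubly bonded to the methylene carbon C7. The product is `C=CC[N:1]1[CH2:2][C@@:4](C)([N+](=O)[O-])[CH2:7][O:9]1`, a saturated ring of five atoms in which N1, C2, C4, C7 and O9 are linked in turn.

A comparison of the drawn structures tells which bonds must change. C2-C4 forms, and O9-C7 forms. C2-N1 drops to a single bond, and C4-C7 drops to a single bond. C4 ends as a carbon with four different neighbours, still bearing its methyl and nitro groups. In the transition state the reacting atoms form a ring of five atoms, and the arrangement treated in this case is the endo one.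

The drawings leave several matters open. How are the bond changes spread along the path? Where on that path does the transition state lie? How high is the barrier, and what does a second level of theory make of it? And where does each of the two new bonds reach the midpoint of its change?

Two conventions are needed for the discussion. Throughout, by bond order is meant the Wiberg bond order in the IAO basis, by charge the IAO charge. As for the energies, energies are given in electronic energy at B3LYP-D3(BJ)/def2-SVP in the gas phase, unless something else is named, and a barrier is counted from the complex of the two partners.

The place to begin is the start of the stretch, with attention to the two contacts that will close the ring: at 1% of the stretch of the path in which the bonds change the electronic energy at B3LYP-D3(BJ)/def2-SVP in the gas phase is 2.1 kcal/mol above the complex of the two partners, with C2-C4 at 2.81 Å (bond order 0.05), O9-C7 at 2.41 Å (0.11).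

On the distribution of the changes, along the path the bonds change in one stage. The individual midpoints of the two new bonds are also available from the calculation. O9-C7 reaches half of its change at 52% of the stretch of the path in which the bonds change. C2-C4 reaches half of its change at 64% of that stretch. What these two positions imply for a sequence of the two bonds is left open in this discussion.

The next thing to locate is the top of the energy profile. In the calculation, the transition state comes at 51% of that stretch, and judged by how far the bond changes have come, the transition state is central. The same two contacts are worth inspecting at that place, where at 51% of the stretch of the path in which the bonds change the electronic energy at B3LYP-D3(BJ)/def2-SVP in the gas phase is 10.7 kcal/mol above the complex of the two partners, with C2-C4 at 2.24 Å (bond order 0.32), O9-C7 at 1.90 Å (0.50).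

The height of the profile is then the quantity of interest. The geometry level yields a barrier in electronic energy above the complex of the two partners at B3LYP-D3(BJ)/def2-SVP in the gas phase that comes to 10.7 kcal/mol. A single-point evaluation on the same geometries returns a barrier in electronic energy above the complex of the two partners at ωB97M-V/def2-TZVP//B3LYP-D3(BJ)/def2-SVP in the gas phase that comes to 12.6 kcal/mol.

What remains is the product end of the stretch, where the ring atoms and the energy can be inspected once again: at 97% of the stretch of the path in which the bonds change the electronic energy at B3LYP-D3(BJ)/def2-SVP in the gas phase is 13.6 kcal/mol below the complex of the two partners, with C2-C4 at 1.68 Å (bond order 0.86), O9-C7 at 1.48 Å (0.92).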